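Here are the structures as drawn: `C[N:2](C)C(C)(C)C#C/C=C/C[C@@H](Cc1c2c(cccc2)ccc1)C.[CH3:4][Br:7]>>[C@@H](C/C=C/C#CC(C)(C)[N+:2]([CH3:4])(C)C)(C)Cc1c2ccccc2ccc1.[Br-:7]`. On the left, N2 carries two methyl groups and a carbon that bears two further methyl groups and the alkyne. C4 is the carbon of the bromomethane, with three hydrogens and Br7 on it. On the right, N2 carries a formal positive charge and four carbons, and bromide stands as the anion. The naphthalene ring, the alkene and the stereocentre sit at the other end of the chain, and none of them is on a reacting atom.

What happens here is an SN2 attack on an alkyl halide by a tertiary amine. One bond forms, N2-C4, and one breaks, C4-Br7. Here, GFN2-xTB supplied the Wiberg bond orders and the charges. What are the lengths of these two bonds at the transition state, and what are their bond orders? Which of the two molecules gives electrons? And how large is the barrier?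

For the two outer pictures the calculation finds a C4-Br7 distance of 1.94 Å at the start of the path and an N2-C4 distance of 1.50 Å at the path's end. Between those two pictures stand 1.95 Å for N2-C4 and 2.47 Å for C4-Br7 in the transition state. The bonding there comes to N2-C4 with a bond order of 0.39 and C4-Br7 with a bond order of 0.54.

On the electrons, the substrate has given up charge at the saddle point, and the bromomethane has taken up charge at the saddle point.

That leaves the height of the climb. The source of the structures and energies is the neural network potential OrbMol v2. Throughout, counting starts at the separate molecules, with gas-phase electronic energy, unless said otherwise. For this step the computation finds a 22.9 kcal/mol barrier. The barrier belongs to one starting conformer. The potential mimics ωB97M-V in def2-TZVPD.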